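What happens, bond by bond, in the step `C[CH:1]([OH:6])[C:5]1(C)[CH2:4][CH:8]1O>>C[CH:1]=[O:6].C[C:5](=[CH2:4])[CH2:8]O`?

Start with what the drawing shows. C1 carries a methyl group and a hydroxyl group, which is O6 with H6 on it. C1 is bonded to C5, a member of a three-membered ring that carries a methyl group of its own. The other two ring atoms are C4, a methylene carbon, and C8, which bears a second hydroxyl group.

Now compare the two sides. C8-H6 forms, while H6-O6, C5-C1 and C8-C4 break. C1-O6 rises to a double bond, and C5-C4 rises to a double bond. One molecule gives two fragments, and H6 moves from O6 to C8. The reacting atoms H6, O6, C1, C5, C4 and C8 form a ring of six atoms in the transition state.

Here is what one would expect from these structures alone. The forecaster argued that a hydrogen shift through six centres with C5-C1 and C8-C4 breaking in one event should demand distortion. It reasoned that opening the three-membered ring should lower the barrier, and that the hydroxyl group on C8 should lower it too. The forecaster expected one transition state and one continuous stage. It reasoned that the lone pair on O6 should push electrons toward the forming carbon-oxygen double bond with H6 still in transit. It expected C5-C1 to stretch first, and it expected C8-C4 to break last once H6 had largely arrived. The forecaster judged that a hydrogen transfer needing geometric reorganisation should put the transition state midway between the two ends.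

Now to the calculation. Keep in mind that unless something else is named, an energy here is an electronic energy at B3LYP-D3(BJ)/def2-SVP in the gas phase, and a barrier is counted from the minimum at the reactant end of the path. Keep in mind too that bond orders are Wiberg bond orders in the IAO basis.

For H6 and the bonds C5-C1 and C8-C4, 49% into the stretch of the path in which the bonds change, the electronic energy at B3LYP-D3(BJ)/def2-SVP in the gas phase stands at 60.4 kcal/mol above the minimum at the reactant end of the path; C8-H6 is 1.46 Å long (bond order 0.31), H6-O6 is 1.13 Å long (0.57), C5-C1 is 1.67 Å long (0.83), C8-C4 is 2.31 Å long (0.45).

Where does the transition state lie? The transition state lies at 56% of the stretch of the path in which the bonds change. The blind forecast that the transition state would be central holds: judged by how far the bond changes have come at the transition state, 56% on average (under 40% early, over 60% late), the transition state is central; the per cent of the stretch says where it lies on the way, which is another measure.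

How high is that transition state? The calculation gives a barrier of 75.8 kcal/mol in electronic energy above the minimum at the reactant end of the path at ωB97M-V/def2-TZVP//B3LYP-D3(BJ)/def2-SVP in the gas phase. The path's own figure comes out as a barrier of 65.2 kcal/mol in electronic energy above the minimum at the reactant end of the path at B3LYP-D3(BJ)/def2-SVP in the gas phase. The blind forecast of 38.0 kcal/mol for the barrier in electronic energy above the minimum at the reactant end of the path at B3LYP-D3(BJ)/def2-SVP in the gas phase was 27.2 kcal/mol too low.

And do the bonds change together or one after the other? C8-C4 reaches half of its change at 47% of the stretch of the path in which the bonds change, while C5-C1 reaches half of its change at 70% of that stretch. As for the sequence, the blind forecast that C5-C1 would change before C8-C4 along the path does not hold: along the path C5-C1 lags behind C8-C4. The forecast that the path would run in one stage holds: the path runs in one stage.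

Then, with the eye on C8-H6 and C5-C1, 75% into the stretch of the path in which the bonds change, the electronic energy at B3LYP-D3(BJ)/def2-SVP in the gas phase stands at 54.3 kcal/mol above the minimum at the reactant end of the path; C8-H6 is 1.12 Å long (bond order 0.84), H6-O6 is 1.65 Å long (0.09), C5-C1 is 1.89 Å long (0.40), C8-C4 is 2.39 Å long (0.07).

At 75% of that stretch the path is not yet at its end: the energy there lies 52.0 kcal/mol above the minimum at the product end of the path. The calculation finds a reaction energy in electronic energy between the minima at the two ends of the path at B3LYP-D3(BJ)/def2-SVP in the gas phase that comes to 2.3 kcal/mol.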